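What are the barrier, the lengths of the two forming bonds and the position of the transition state for the step `C[N+:1](=[CH2:9])[CH2-:8].Fc1ccccc1C[C:2]#[CH:3]>>C[N:1]1[CH2:9][CH:3]=[C:2](Cc2ccccc2F)[CH2:8]1`?

The forecaster thought that the molecule with the charged nitrogen should be a strongly nucleophilic dipole with a high-lying occupied orbital, and that it should donate into the empty orbital of the alkyne. The step drawn here, read from left to right, is a 1,3-dipolar cycloaddition of an azomethine ylide to an alkyne. Partner A is `[CH2:9]=[N+:1]([CH2-:8])C`, which bears N1, C8 and C9, and partner B is `[CH:3]#[C:2]Cc1ccccc1F`, which bears C2 and C3.

The drawn structures give the frame of the answer. N1 carries a methyl group and stands between C8 and C9. C3 is the terminal alkyne carbon, and C2 carries a methylene group joined to a fluorinated benzene ring. Two bonds form, C9-C3 and C8-C2, and the product holds a ring of five atoms: N1, C9, C3, C2 and C8. The triple bond C3-C2 ends as a ring double bond, and the double bond C9-N1 ends as a single bond.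

The forecaster reasoned that the alkyne should be a poor dipolarophile with no activating group. It judged that the fluorinated ring should exert only a weak inductive pull through the methylene group. The forecaster argued that the high reactivity of the ylide should offset part of that weakness. It concluded that the barrier should stay in the range expected for unactivated alkynes with such ylides.

The forecaster reasoned that the ylide carbons C8 and C9 should be equivalent and that C3 and C2 should differ. It thought that the open terminal carbon C3 should carry the larger coefficient in the empty orbital of the alkyne. It also thought that the substituent on C2 should hinder approach at that carbon. The forecaster concluded that C9-C3 should be the shorter forming bond at the transition state and that C8-C2 should be the longer one. The forecaster judged the step strongly exothermic because two new bonds and a five-membered ring should arise from a reactive ylide. It reasoned that the transition state should lie early on that account.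

Now the calculation. For the energies, unless something else is named, an energy here is an electronic energy at ωB97M-V/def2-TZVP on geometries from B3LYP-D3(BJ)/def2-SVP in the gas phase and a barrier is counted from the complex of the two partners. The calculation gives a barrier of 4.6 kcal/mol above the complex of the two partners, in electronic energy at ωB97M-V/def2-TZVP//B3LYP-D3(BJ)/def2-SVP in the gas phase. The blind forecast of 13.0 kcal/mol for the barrier in electronic energy above the complex of the two partners at ωB97M-V/def2-TZVP//B3LYP-D3(BJ)/def2-SVP in the gas phase proved 8.4 kcal/mol too high. The whole step comes to a reaction energy of -82.1 kcal/mol between the minima at the two ends of the path, in electronic energy at ωB97M-V/def2-TZVP//B3LYP-D3(BJ)/def2-SVP in the gas phase.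

The orbitals are next, and the calculation places the HOMO of partner A at -4.2 eV at B3LYP-D3(BJ)/def2-SVP and the LUMO of partner B at -0.6 eV at B3LYP-D3(BJ)/def2-SVP. Opposite them stand the HOMO of partner B at -6.9 eV at B3LYP-D3(BJ)/def2-SVP and the LUMO of partner A at 0.0 eV at B3LYP-D3(BJ)/def2-SVP. The gap from the HOMO of partner B to the LUMO of partner A at B3LYP-D3(BJ)/def2-SVP, 6.8 eV, is larger than the gap from the HOMO of partner A to the LUMO of partner B at B3LYP-D3(BJ)/def2-SVP, 3.6 eV.

The geometry answers the question on the bonds. The optimised structure has a C9-C3 distance of 2.53 Å at the transition state, set beside a C9-C3 distance of 1.50 Å at the product end of the path. The blind forecast of 2.20 Å for C9-C3 at the transition state proved 0.33 Å too short. At the substituted alkyne carbon the structure has a C8-C2 distance of 2.51 Å, set beside a C8-C2 distance of 1.51 Å at the product end of the path. The blind forecast of 2.45 Å for C8-C2 at the transition state proved 0.06 Å too short, which counts as a hit. C9-C3 at the transition state, 2.53 Å, and C8-C2, 2.51 Å, are about the same.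

By bond order is meant the Wiberg bond order in the IAO basis, by charge the IAO charge, at B3LYP-D3(BJ)/def2-SVP. The forming bonds stand at C9-C3 with a bond order of 0.20 at the transition state and C8-C2 with a bond order of 0.20. The bonds already present in the partners stand at C9-N1 with a bond order of 1.36, C3-C2 with a bond order of 2.65 and N1-C8 with a bond order of 1.35. On the ylide carbons the charges run from C9 with a charge of -0.39 e at the reactant end of the path to C9 with a charge of -0.31 e at the transition state, and from C8 with a charge of -0.38 e at the reactant end of the path to C8 with a charge of -0.32 e at the transition state. On the alkyne carbons they run from C3 with a charge of -0.23 e at the reactant end of the path to C3 with a charge of -0.27 e at the transition state, and from C2 with a charge of -0.03 e at the reactant end of the path to C2 with a charge of -0.07 e at the transition state.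

The motion across the saddle point comes next, with a single imaginary frequency of 288i cm-1. Of the stretching of the two forming bonds in the imaginary mode, C9-C3 makes up 48%. Along the path the bonds change in one stage. At the transition state, C9-C3 and C8-C2 are about equally far along. On average the two forming bonds stand at 18% of their change in bond order at the transition state. As to the position of the saddle point, the blind forecast that the transition state would be early holds: the saddle point is early.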